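`CC[c:1]1o[cH:8][cH:5][cH:6]1.NC(=O)[CH:9]=[CH2:3]`

On seeing the structures, the forecaster thought of a cycloaddition in which the five-membered ring would act as the diene and the alkene amide as the dienophile. The forecaster reasoned that the ring would have to give up its cyclic stabilisation on the way to the adduct, so that the barrier should not be small even with a partner that it judged electron-poor. The forecaster argued that the ethyl group should make C1 the nucleophilic end of the diene (probably a mistake, since an alkyl group there usually makes the far end, C8, the more nucleophilic one), and that the amide group should make C3 the electrophilic end of the alkene. The forecaster therefore expected the C1-C3 contact to be the tighter of the two at the saddle point. The forecaster also assumed that C1 would be slowed by its substituent and that the amide would activate only weakly, so that the difference between the two contacts should stay moderate. Both contacts were expected to stand clearly beyond a finished single bond. The forecaster concluded that the transition state should be central.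

The drawn structures fix the frame: partner A is `CC[c:1]1[cH:6][cH:5][cH:8]o1`, which bears C1, C5, C6 and C8, and partner B is `[CH2:3]=[CH:9]C(N)=O`, which bears C3 and C9. The reaction is `CC[c:1]1o[cH:8][cH:5][cH:6]1.NC(=O)[CH:9]=[CH2:3]>>CC[C@:1]12O[C@H:8]([CH:5]=[CH:6]1)[C@@H:9](C(N)=O)[CH2:3]2`. Two bonds form, C1-C3 and C8-C9. In the drawing C1-C6 drops to a single bond, C5-C8 drops to a single bond and C3-C9 drops to a single bond, while C6-C5 rises to a double bond. The product `CC[C@@:1]12[CH:6]=[CH:5][C@@H:8](O1)[C@@H:9](C(N)=O)[CH2:3]2` carries an oxygen bridge between C1 and C8. The path treated is the exo one with the s-cis alkene amide, and the reacting atoms form a ring of six at the saddle point.

In the optimised saddle point the contact at the ethyl-bearing carbon appears as a C1-C3 distance of 1.99 Å at the transition state, and the forecast of 2.15 Å for C1-C3 came out 0.16 Å too long. At the other end of the diene the geometry has a C8-C9 distance of 2.26 Å. The forecast of 2.45 Å for C8-C9 came out 0.19 Å too long. The vibration along the path is a single imaginary frequency of 514i cm-1, and C1-C3 makes up 64% of the stretching of the two forming bonds in the imaginary mode.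

How much bonding goes with these distances needs a definition: the charges are IAO charges and the bond orders are of Wiberg's kind, in the IAO basis, at B3LYP-D3(BJ)/def2-SVP. By that count, C1-C3 has covered 53% of the way to its product bond order at the transition state, and C8-C9 has covered 38% of the way to its product bond order. In the calculation partner A has given up 0.16 e of charge at the transition state.

The energies need a convention as well: unless something else is named, an energy here is an electronic energy at ωB97M-V/def2-TZVP on geometries from B3LYP-D3(BJ)/def2-SVP in the gas phase, and a barrier is counted from the separated molecules. The adduct lies at a reaction energy of -16.7 kcal/mol in electronic energy between the separate, relaxed molecules of the two sides at ωB97M-V/def2-TZVP//B3LYP-D3(BJ)/def2-SVP in the gas phase. A continuum of toluene was also tried, and going from the gas phase to the SMD (solvation model based on density) continuum model of toluene at B3LYP-D3(BJ)/def2-SVP, in electronic energy, moves the barrier, counted from the separated molecules, by 0.7 kcal/mol, which counts as about the same. The climb to the saddle point is computed as an 18.8 kcal/mol barrier in electronic energy above the separated molecules at ωB97M-V/def2-TZVP//B3LYP-D3(BJ)/def2-SVP in the gas phase. On the height of that climb, the blind forecast of 21.0 kcal/mol for the barrier in electronic energy above the separated molecules at ωB97M-V/def2-TZVP//B3LYP-D3(BJ)/def2-SVP in the gas phase came out 2.2 kcal/mol too high.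

There remains the place of the saddle point along the path, for which the two forming bonds have made 45% of their change in bond order on average at the transition state. The blind forecast that the transition state would be central holds: this is a central transition state.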